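`C[Si](C)(C)C[C@:9]1(C)[CH:4]=[CH:7][CH2:8]1`

Which bonds have to be made and broken among C9, C4, C7 and C8 in `C[Si](C)(C)C[C@:9]1(C)[CH:4]=[CH:7][CH2:8]1>>C[Si](C)(C)C/[C:9](C)=[CH:4]/[CH:7]=[CH2:8]`, and what barrier does this step have?

The step drawn here, read from left to right, is an electrocyclic ring opening of a cyclobutene.

The reactant holds a four-membered ring of carbon atoms: C9 is bonded to C4 and C8, C4 carries the double bond to C7, and C7 is bonded to C8. C4 and C7 each bear one hydrogen, and C8 is a ring methylene with two hydrogens. C9 bears no hydrogen. It is a quaternary stereocentre, and its two substituents outside the ring are a methyl group and a trimethylsilylmethyl group, a methylene carrying a silicon atom with three methyl groups. The silicon stands one carbon away from C9 and is bonded to no ring atom.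

One bond breaks: C9-C8, a single bond of the ring. No new pair of atoms is joined, and the other three changes fall on pairs that are bonded already. C9-C4 rises to a double bond, C7-C8 rises to a double bond, and C4-C7 drops to a single bond.

The product is an open chain with the new double bonds C9-C4 and C7-C8, joined through C4-C7. C8 now ends the chain as a terminal methylene, and C9 is no longer a stereocentre. Across C9-C4, the trimethylsilylmethyl group stands trans to C7 and the methyl group stands cis to it.

Geometries from B3LYP-D3(BJ)/def2-SVP; on them electronic energies in the gas phase, barriers from the reactant at its lowest located minimum. From B3LYP/def2-SVP to B3LYP-D3(BJ)/def2-SVP this step's barrier goes from 33.2 kcal/mol to 32.6 kcal/mol: by -0.6 kcal/mol. Eight of ten of the 208 steps of its class computed alike show a move between -1.0 kcal/mol and +0.1 kcal/mol, with a median of -0.7 kcal/mol: this step lies inside that span. Add the class's median to a barrier at B3LYP/def2-SVP: in eight of ten or more of these steps the sum lay within 0.8 kcal/mol of the barrier at B3LYP-D3(BJ)/def2-SVP; on a next step of the class allow for as much. Tried on this step: 32.5 kcal/mol expected, 32.6 kcal/mol found at B3LYP-D3(BJ)/def2-SVP: off by 0.1 kcal/mol, inside the allowance.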